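Two bonds have to be made in `COC(=O)C[N+:1](=[CH2:4])[O-:9].C1CC1[CH:7]=[CH2:8]>>COC(=O)C[N:1]1[CH2:4][CH2:8][C@@H:7](C2CC2)[O:9]1`: C4-C8 and O9-C7. The step drawn here, read from left to right, is a 1,3-dipolar cycloaddition of a nitrone to an alkene. On the left, C4-N1 is drawn double and C8-C7 is drawn double; each drops to a single bond. N1-O9 is drawn single on both sides, with a formal positive charge on N1 and a formal negative charge on O9 in the nitrone. Every pair of atoms joined on the left stays joined on the right, and the drawing shows no bond lost outright. The methyl ester group and the cyclopropyl ring are drawn unchanged on both sides.

The nitrone `[CH2:4]=[N+:1]([O-:9])CC(=O)OC` has N1 as the middle atom of the dipole, C4 as its methylene end and O9 as its oxygen end, and N1 also bears the side chain with the methyl ester group. The alkene `[CH2:8]=[CH:7]C1CC1` has the cyclopropyl group on C7 and a methylene end at C8. C4 joins C8 and O9 joins C7, so the two methylene ends become neighbours and C7 comes to stand next to O9. The product `COC(=O)C[N:1]1[CH2:4][CH2:8][C@@H:7](C2CC2)[O:9]1` contains a five-membered ring in which nitrogen and oxygen are neighbours. N1, C4, C8, C7 and O9 make up that ring, and C7 is the one stereocentre drawn there. The path followed here runs through the endo transition state, the reference group being the cyclopropyl group.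

Unless something else is named, an energy here is an electronic energy at B3LYP-D3(BJ)/def2-SVP in the gas phase and a barrier is counted from the complex of the two partners. Bond orders are Wiberg bond orders in the IAO basis. Along the path the bonds change in one stage.

Where does the transition state lie? The transition state comes at 45% of the stretch of the path in which the bonds change. How far have the bond changes come there? Judged by how far the bond changes have come at the transition state, 37% on average (under 40% early, over 60% late), the transition state is early; the per cent of the stretch says where it lies on the way, which is another measure. How high is the climb to it? The calculation gives a barrier that comes to 14.2 kcal/mol above the complex of the two partners, in electronic energy at B3LYP-D3(BJ)/def2-SVP in the gas phase. Beside it stands a barrier that comes to 17.7 kcal/mol above the complex of the two partners, in electronic energy at ωB97M-V/def2-TZVP//B3LYP-D3(BJ)/def2-SVP in the gas phase.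

The atoms to watch along the path are C4, C8, O9 and C7: at 51% of the stretch of the path in which the bonds change, the electronic energy at B3LYP-D3(BJ)/def2-SVP in the gas phase is 13.6 kcal/mol above the complex of the two partners, with C4-C8 at 2.05 Å (bond order 0.53), O9-C7 at 2.17 Å (0.37). C4-C8 and O9-C7 are again the bonds to look at: at 98% of that stretch the energy is -19.5 kcal/mol, with C4-C8 at 1.56 Å (bond order 0.97), O9-C7 at 1.58 Å (0.85). The point at 98% of that stretch is not the path's end: its energy stands 6.6 kcal/mol above the minimum at the product end of the path. The step has a -26.1 kcal/mol reaction energy between the minima at the two ends of the path, in electronic energy at B3LYP-D3(BJ)/def2-SVP in the gas phase.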